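How high is the barrier of this step, and how far does the number differ from one level of theory to the next?

Let us begin with the drawing: `C[B:9](C)[CH2:1]/[CH:5]=[CH:8]\c1ccccc1>>C[B:9](C)[C@H:8](c1ccccc1)[CH:5]=[CH2:1]`. On the left, B9 carries two methyl groups and is bonded to C1, a methylene carbon. C1 is joined to C5, and C5 is double-bonded to C8, which bears the phenyl ring. On the right, B9 still has its two methyl groups but is bonded to C8, which keeps the phenyl ring and has one hydrogen, while C1 has become a methylene end. So B9-C8 forms and B9-C1 breaks in the same step, C1-C5 rises to a double bond, and C5-C8 drops to a single bond.

The step drawn here, read from left to right, is a 1,3-borotropic shift of an allylboron compound.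

The saddle point and the minima on both sides were optimised at B3LYP-D3(BJ)/def2-SVP, and every other level here is a single point on those structures. How high is the saddle point above the reactant? And what does each single-point level give for it?

The level is B3LYP-D3(BJ)/def2-SVP in the gas phase and the energies are given in electronic energy, unless something else is named; a barrier is counted from the reactant at its lowest located minimum. For the optimised structures themselves, the calculation gives a 16.7 kcal/mol barrier in electronic energy above the reactant at its lowest located minimum at B3LYP-D3(BJ)/def2-SVP in the gas phase. Keeping that basis set and changing the functional gives an 11.2 kcal/mol barrier in electronic energy above the reactant at its lowest located minimum at PBE0-D3(BJ)/def2-SVP//B3LYP-D3(BJ)/def2-SVP in the gas phase. Another functional with another basis set brings a 15.4 kcal/mol barrier in electronic energy above the reactant at its lowest located minimum at ωB97X-D/6-311+G(d,p)//B3LYP-D3(BJ)/def2-SVP in the gas phase. That same functional with a third basis set brings a 15.3 kcal/mol barrier in electronic energy above the reactant at its lowest located minimum at ωB97X-D/def2-TZVP//B3LYP-D3(BJ)/def2-SVP in the gas phase.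

Now the two ends of the step, taken in the same order. The calculation starts with a 4.5 kcal/mol reaction energy in electronic energy between the separate, relaxed molecules of the two sides at B3LYP-D3(BJ)/def2-SVP in the gas phase. Next comes a 4.7 kcal/mol reaction energy in electronic energy between the separate, relaxed molecules of the two sides at PBE0-D3(BJ)/def2-SVP//B3LYP-D3(BJ)/def2-SVP in the gas phase. The remaining two levels give a 3.3 kcal/mol reaction energy in electronic energy between the separate, relaxed molecules of the two sides at ωB97X-D/6-311+G(d,p)//B3LYP-D3(BJ)/def2-SVP in the gas phase and a 3.5 kcal/mol reaction energy in electronic energy between the separate, relaxed molecules of the two sides at ωB97X-D/def2-TZVP//B3LYP-D3(BJ)/def2-SVP in the gas phase.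

How large is the gap between each single-point barrier and the barrier of the optimising level? Take the levels once more in order. To begin with, set against B3LYP-D3(BJ)/def2-SVP, PBE0-D3(BJ)/def2-SVP//B3LYP-D3(BJ)/def2-SVP lowers the barrier, counted from the reactant at its lowest located minimum, by 5.5 kcal/mol, both in electronic energy in the gas phase. Next, set against B3LYP-D3(BJ)/def2-SVP, ωB97X-D/6-311+G(d,p)//B3LYP-D3(BJ)/def2-SVP lowers the barrier, counted from the reactant at its lowest located minimum, by 1.3 kcal/mol, both in electronic energy in the gas phase. Finally, set against B3LYP-D3(BJ)/def2-SVP, ωB97X-D/def2-TZVP//B3LYP-D3(BJ)/def2-SVP lowers the barrier, counted from the reactant at its lowest located minimum, by 1.4 kcal/mol, both in electronic energy in the gas phase.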